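I begin with the ring of six atoms in which the bonds change, and I write out the step that holds it: `CC(=O)O/[CH:8]=[CH:5]/[CH:1]=[CH2:9].C[C:6](C)=[CH:3][N+](=O)[O-]>>CC(=O)O[C@H:8]1[CH:5]=[CH:1][CH2:9][C@H:3]([N+](=O)[O-])[C:6]1(C)C`. The ring runs C9, C1, C5, C8, C6, C3. C8 carries the acetoxy group. C3 carries the nitro group. C6 carries two methyl groups. C9-C3 forms. C8-C6 forms. C1-C5 rises to a double bond. C9-C1 drops to a single bond. C5-C8 drops to a single bond. C3-C6 drops to a single bond. The transition state is exo.

The step drawn here, read from left to right, is a Diels-Alder reaction.

Now I want the barrier. How high is it? Which kind of energy am I quoting? From which zero am I counting? I fix a convention before I touch any energy. Energies are given in electronic energy at ωB97M-V/def2-TZVP//B3LYP-D3(BJ)/def2-SVP in the gas phase and a barrier is counted from the separated molecules, unless something else is named.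

I start with the bare electronic energy. The calculation gives a 20.5 kcal/mol barrier in electronic energy above the separated molecules at ωB97M-V/def2-TZVP//B3LYP-D3(BJ)/def2-SVP in the gas phase. Next I take zero-point energy, and I note a 22.5 kcal/mol barrier in electronic energy with zero-point energy above the separated molecules at ωB97M-V/def2-TZVP//B3LYP-D3(BJ)/def2-SVP in the gas phase. Enthalpy is my next stop, with a 21.5 kcal/mol barrier in enthalpy above the separated molecules at ωB97M-V/def2-TZVP//B3LYP-D3(BJ)/def2-SVP in the gas phase. Then comes free energy, and the same saddle point stands at a 37.2 kcal/mol barrier in free energy (harmonic, 1 atm) above the separated molecules at ωB97M-V/def2-TZVP//B3LYP-D3(BJ)/def2-SVP in the gas phase. I change the treatment of the low modes, and I write down a 37.6 kcal/mol barrier in free energy (low modes after Grimme, 1 atm) above the separated molecules at ωB97M-V/def2-TZVP//B3LYP-D3(BJ)/def2-SVP in the gas phase.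

One setting is still open. The standard state of a free energy for dissolved species fixes a molar concentration of reference in place of a gas pressure. With that change I get a 35.3 kcal/mol barrier in free energy (harmonic, 1 M) above the separated molecules at ωB97M-V/def2-TZVP//B3LYP-D3(BJ)/def2-SVP in the gas phase. Both changes at once leave me with a 35.7 kcal/mol barrier in free energy (low modes after Grimme, 1 M) above the separated molecules at ωB97M-V/def2-TZVP//B3LYP-D3(BJ)/def2-SVP in the gas phase.

Now the zero itself. The two partners can stand apart, or they can sit in a complex. I move my zero to that complex and note a 22.7 kcal/mol barrier in electronic energy above the complex of the two partners at ωB97M-V/def2-TZVP//B3LYP-D3(BJ)/def2-SVP in the gas phase. In free energy I note a 28.0 kcal/mol barrier in free energy (harmonic, 1 atm) above the complex of the two partners at ωB97M-V/def2-TZVP//B3LYP-D3(BJ)/def2-SVP in the gas phase. How far apart do the two zeros lie? Counted from the complex of the two partners the barrier in electronic energy at B3LYP-D3(BJ)/def2-SVP in the gas phase is 4.3 kcal/mol higher than counted from the separated molecules. Keep basis-set superposition in mind: with a double-zeta basis, partners that sit close use each other's basis functions, so the complex and the saddle point both come out a few kcal/mol too low relative to the separated molecules.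

I turn to the end of the path. Where does the step lead? The ring closes on `CC(=O)O[C@H]1C=CC[C@H]([N+](=O)[O-])C1(C)C`. The step carries a reaction energy of -43.8 kcal/mol in electronic energy between the minima at the two ends of the path at ωB97M-V/def2-TZVP//B3LYP-D3(BJ)/def2-SVP in the gas phase. It also carries a reaction energy of -38.6 kcal/mol in electronic energy between the minima at the two ends of the path at B3LYP-D3(BJ)/def2-SVP in the gas phase.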